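`CCOC(=O)/[CH:2]=[CH:3]/[O:9][CH2:4][C:8]#[CH:7]>>CCOC(=O)[C@H:2]([CH:7]=[C:8]=[CH2:4])[CH:3]=[O:9]`

`c1ccc(/[CH:2]=[CH:3]/[O:9][CH2:4][C:8]#[CH:7])cc1>>c1ccc([C@H:2]([CH:7]=[C:8]=[CH2:4])[CH:3]=[O:9])cc1`

As drawn, from left to right, either reaction is a propargyl Claisen-type [3,3]-sigmatropic rearrangement to an allene.

In the ethoxycarbonyl member and the phenyl member alike, the reacting atoms are the six-atom chain C2, C3, O9, C4, C8 and C7. Each reactant is an ether: O9 joins the alkene carbon C3 to the methylene carbon C4 of a propargyl unit. C4 is bonded to C8, which carries a triple bond to the terminal carbon C7, and C2 is the other alkene carbon, double-bonded to C3. In each reaction C2-C7 forms and O9-C4 breaks. C2-C3 drops to a single bond and C3-O9 rises to a double bond, which makes C3 the carbon of an aldehyde group. C4-C8 rises to a double bond and C8-C7 drops to a double bond, so C7, C8 and C4 make up an allene. One group is changed: the ethoxycarbonyl member carries an ethoxycarbonyl group on C2, and the phenyl member carries a phenyl ring there. Either group sits directly on C2, an atom that gains a bond in the reaction. In each product C2 is a saturated carbon bearing one hydrogen, the changed group, the aldehyde group and the allene, attached through C7.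

Which barrier is the lower is said only for gaps over 1.0 kcal/mol; either member's barrier starts from the reactant at its lowest located minimum; the geometries come from the gas phase for both media; every barrier below is an electronic energy at B3LYP-D3(BJ)/def2-SVP. In the gas phase, the ethoxycarbonyl member has a barrier of 30.2 kcal/mol and the phenyl member one of 26.6 kcal/mol; the gap is 3.6 kcal/mol, and the lower barrier is the phenyl member's. For the ethoxycarbonyl member the barrier in a conductor-like polarizable continuum model of acetonitrile is 30.6 kcal/mol, for the phenyl member it is 27.5 kcal/mol; the gap is 3.1 kcal/mol, and the lower barrier is the phenyl member's. With the change of medium the ethoxycarbonyl member's barrier moves by +0.4 kcal/mol and the phenyl member's by +0.9 kcal/mol; the phenyl member's barrier less the ethoxycarbonyl member's makes a gap of -3.6 kcal/mol before the change and of -3.1 kcal/mol after, a move of 0.5 kcal/mol. With 79 pairs of 54 reactions of this class counted, a gap moves by 0.4 kcal/mol in the median where a barrier moves by 0.5 kcal/mol (sizes alone), and by 0.7 kcal/mol or less in eight pairs of ten; among the 64 pairs with a called gap in the gas phase the order is the same in the conductor-like model of acetonitrile for 62, the other way round for none and too close to call for 2; this pair is one of those counted. Turning to a further pair of the class, what the gap is in the gas phase serves as the estimate in the conductor-like model of acetonitrile, and 0.7 kcal/mol is what eight of ten keep within; against a gap's 0.4 kcal/mol, a barrier's own median move is 0.5 kcal/mol: more, but not twice as much; what is counted is how the change of medium carries through a pair, not the error of the continuum model. Worked on this pair: a move of 0.5 kcal/mol, within the 0.7 kcal/mol that eight of ten keep; the phenyl member has the lower barrier in the gas phase and in the conductor-like model of acetonitrile alike: the order holds.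

How often such an estimate holds was counted on some computed cases of the class; for further cases it may hold less often.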